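Two bonds have to break in `C1CCC(C[C@:2]2([Cl:3])[N:8]=[N:9]2)C1>>C1CCC(C[C:2][Cl:3])C1.[N:8]#[N:9]`: C2-N8 and C2-N9. Both start from the same carbon, C2, and N8 and N9 leave it as one molecule, `N#N`. C2 keeps Cl3 and its carbon side chain, and ends as `Cl[C]CC1CCCC1`. The step drawn here, read from left to right, is a loss of dinitrogen from a diazirine to a carbene.

How high is the climb to the saddle point between these two ends? Is that one number, or several? How far does it move with the kind of energy, and how far with the level?

The height comes first, and it needs a convention: here the level is ωB97M-V/def2-TZVP//B3LYP-D3(BJ)/def2-SVP in the gas phase and the energies are given in electronic energy, unless something else is named; a barrier is counted from the reactant at its lowest located minimum. On that footing the saddle point stands at a barrier of 36.1 kcal/mol in electronic energy above the reactant at its lowest located minimum at ωB97M-V/def2-TZVP//B3LYP-D3(BJ)/def2-SVP in the gas phase.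

What becomes of this figure once the vibrations enter? The first correction brings a barrier of 33.9 kcal/mol in electronic energy with zero-point energy above the reactant at its lowest located minimum at ωB97M-V/def2-TZVP//B3LYP-D3(BJ)/def2-SVP in the gas phase. The next kind along brings a barrier of 34.0 kcal/mol in enthalpy above the reactant at its lowest located minimum at ωB97M-V/def2-TZVP//B3LYP-D3(BJ)/def2-SVP in the gas phase. Then comes a barrier of 34.8 kcal/mol in free energy (harmonic, 1 atm) above the reactant at its lowest located minimum at ωB97M-V/def2-TZVP//B3LYP-D3(BJ)/def2-SVP in the gas phase.

Does the standard state touch that figure? Taken to the other standard state, the step has a barrier of 34.8 kcal/mol in free energy (harmonic, 1 M) above the reactant at its lowest located minimum at ωB97M-V/def2-TZVP//B3LYP-D3(BJ)/def2-SVP in the gas phase.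

And the soft vibrations? The treatment of low modes after Grimme gives each vibration an entropy between that of a harmonic oscillator and that of a free rotor, nearer the rotor the softer the vibration, while zero-point energy and enthalpy stay harmonic. Treated this way, the step has a barrier of 34.0 kcal/mol in free energy (low modes after Grimme, 1 atm) above the reactant at its lowest located minimum at ωB97M-V/def2-TZVP//B3LYP-D3(BJ)/def2-SVP in the gas phase. Taken once again to the other standard state, it has a barrier of 34.0 kcal/mol in free energy (low modes after Grimme, 1 M) above the reactant at its lowest located minimum at ωB97M-V/def2-TZVP//B3LYP-D3(BJ)/def2-SVP in the gas phase.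

What happens if the structures stay as they are and only the method of computing the energy changes? Set side by side, on the geometries optimised at B3LYP-D3(BJ)/def2-SVP, the saddle point's and those of the minima on both sides, the barrier in electronic energy above the reactant at its lowest located minimum in the gas phase comes to 36.3 kcal/mol at B3LYP-D3(BJ)/def2-SVP, 35.0 kcal/mol at B3LYP/6-31G(d), 38.3 kcal/mol at M06-2X/def2-TZVP, 37.8 kcal/mol at ωB97X-D/def2-TZVP and 36.1 kcal/mol at ωB97M-V/def2-TZVP.

How does each of these stand against the level of the geometries themselves? Taking them in turn, in electronic energy in the gas phase, the change from B3LYP-D3(BJ)/def2-SVP to B3LYP/6-31G(d)//B3LYP-D3(BJ)/def2-SVP lowers the barrier, counted from the reactant at its lowest located minimum, by 1.3 kcal/mol. Next, in electronic energy in the gas phase, the change from B3LYP-D3(BJ)/def2-SVP to M06-2X/def2-TZVP//B3LYP-D3(BJ)/def2-SVP raises the barrier, counted from the reactant at its lowest located minimum, by 2.0 kcal/mol. Finally, in electronic energy in the gas phase, the change from B3LYP-D3(BJ)/def2-SVP to ωB97X-D/def2-TZVP//B3LYP-D3(BJ)/def2-SVP raises the barrier, counted from the reactant at its lowest located minimum, by 1.5 kcal/mol.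

Where does the step lead, once N8 and N9 have gone? The step has a reaction energy in electronic energy between the minima at the two ends of the path at B3LYP-D3(BJ)/def2-SVP in the gas phase that comes to 12.1 kcal/mol. It also has a reaction energy in electronic energy between the minima at the two ends of the path at ωB97M-V/def2-TZVP//B3LYP-D3(BJ)/def2-SVP in the gas phase that comes to 6.8 kcal/mol.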